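Student: When `CC(=O)/C=C/C(F)(F)F` meets `C1=CCCC1`, what separates the endo path from the exo path?

Tutor: Let us begin with the drawing. With labels, the open-chain molecule is `C[C:5](=[O:4])/[CH:7]=[CH:1]/C(F)(F)F`. Its carbonyl carbon C5 carries a methyl group and the oxygen O4, and it is bonded to C7, a carbon with one hydrogen. C7 is joined by a double bond to C1, and C1 bears the trifluoromethyl group and one hydrogen. So the chain O4, C5, C7, C1 has the oxygen at one end and the carbon with the trifluoromethyl group at the other. The other molecule, `C1C[CH:6]=[CH:8]C1`, is a five-membered ring whose double bond joins C6 and C8. Each of those two carbons carries one hydrogen and has a methylene neighbour in the ring.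

Now the reaction as drawn: `C[C:5](=[O:4])/[CH:7]=[CH:1]/C(F)(F)F.C1C[CH:6]=[CH:8]C1>>C[C:5]1=[CH:7][C@H:1](C(F)(F)F)[C@@H:6]2CCC[C@@H:8]2[O:4]1`. C1-C6 forms and O4-C8 forms, and a new six-membered ring closes from O4, C5, C7, C1, C6 and C8. In the same drawing, C1-C7 drops to a single bond, C5-O4 drops to a single bond, C6-C8 drops to a single bond, and C7-C5 rises to a double bond.

Both paths make the same bonds, and they go by different names. On the endo path the rest of the dienophile's ring, the ring that holds C6 and C8, points towards the diene's two inner carbons, C7 and C5. On the exo path that ring points away from C7 and C5. The products differ in the configuration drawn at C1: the endo path gives `CC1=C[C@H](C(F)(F)F)[C@@H]2CCC[C@@H]2O1` and the exo path gives `CC1=C[C@@H](C(F)(F)F)[C@@H]2CCC[C@@H]2O1`.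

The forecaster reasoned that the five-membered ring would bring no extra double bond to the contact, and that only its methylene groups could lie near the diene. It reasoned that the endo arrangement would put those methylene carbons on the same face as the trifluoromethyl group. It thought that this group would repel them through its fluorine lone pairs. In the exo arrangement the ring carbons should be turned away from that group. The forecaster expected that the exo path would have the lower barrier.

Unless something else is named, barriers are counted from the separated molecules and given in electronic energy, in the gas phase, at ωB97M-V/def2-TZVP//B3LYP-D3(BJ)/def2-SVP. Now the barriers: the blind forecast that the exo path would have the lower barrier does not hold: the barrier in electronic energy above the separated molecules at ωB97M-V/def2-TZVP//B3LYP-D3(BJ)/def2-SVP in the gas phase on the endo path, 22.2 kcal/mol, and that on the exo path, 22.6 kcal/mol, are about the same.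

Looking at the spacing of the two paths, the barrier in electronic energy above the separated molecules at ωB97M-V/def2-TZVP//B3LYP-D3(BJ)/def2-SVP in the gas phase of the exo path and that of the endo path lie 0.4 kcal/mol apart, which counts as about the same. The endo path and the exo path lie too close to name a winner.

What do the two saddle points look like? Take the new carbon-carbon bond: C1-C6 at the endo transition state, 2.07 Å, is shorter than that bond at the exo transition state, 2.12 Å. For the new carbon-oxygen bond, O4-C8 at the endo transition state, 2.17 Å, is longer than that bond at the exo transition state, 2.12 Å.

On how far each bond has come, one convention applies: the bond orders are of Wiberg's kind, in the IAO basis, at B3LYP-D3(BJ)/def2-SVP. Inside the endo path, C1-C6 is further along than O4-C8 at the endo transition state. Across the pair, the two paths are about the same in the mean share of their change in bond order that the two forming bonds have made and the synchronicity, all at the transition state. Asked where along the road each saddle point stands, the calculation answers that the transition state is early in both paths.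

Each path ends at its own product. The reaction energy in electronic energy between the separate, relaxed molecules of the two sides at ωB97M-V/def2-TZVP//B3LYP-D3(BJ)/def2-SVP in the gas phase on the endo path, -35.2 kcal/mol, is higher than that on the exo path, -36.5 kcal/mol.

The two barriers can also be read from the method that gave the geometries: the barrier in electronic energy above the separated molecules at B3LYP-D3(BJ)/def2-SVP in the gas phase on the endo path, 13.8 kcal/mol, and that on the exo path, 14.4 kcal/mol, are about the same.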